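`C[C:7]1=[C:10](C(F)(F)F)[C@H:8]2[C:9](C(F)(F)F)=[CH:4][C@@H:5]1[C:2](=O)[O:3]2`

The bonds to be made and broken between the labelled atoms C2, C4, C5, C7, C8, C9, C10 and O3 all stand in the reaction as drawn: `C[C:7]1=[C:10](C(F)(F)F)[C@H:8]2[C:9](C(F)(F)F)=[CH:4][C@@H:5]1[C:2](=O)[O:3]2>>O=[C:2]=[O:3].C[c:7]1[cH:5][cH:4][c:9](C(F)(F)F)[cH:8][c:10]1C(F)(F)F`. As drawn, from left to right, this step is a retro-Diels-Alder loss of carbon dioxide from the bicyclic adduct of a 2-pyrone and an alkyne.

The reactant is a bridged bicyclic lactone. Its six-membered carbon ring runs C5, C4, C9, C8, C10, C7 and back to C5, and it holds two double bonds, C4-C9 and C7-C10. C5 and C8 are the bridgeheads, each bearing one hydrogen, and a two-atom bridge of the ester group links them across the ring: C5 is bonded to the carbonyl carbon C2, C8 to the ring oxygen O3, and C2 and O3 to each other. C2 also carries the carbonyl oxygen, which has no label. Around the ring, C4 bears a hydrogen, C9 and C10 each bear a trifluoromethyl group, and C7 bears a methyl group.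

Two bonds break, C5-C2 and C8-O3, and no bond forms. These two are the links between the bridge and the bridgeheads, so C2 and O3 part from the ring as one unit. O3-C2 rises to a double bond. C5-C4, C5-C7, C9-C8 and C8-C10, single as drawn in the reactant, gain double-bond character, and C4-C9 and C7-C10, double as drawn, give up double-bond character.

The products are two molecules. One is carbon dioxide, in which C2 bears O3 and the former carbonyl oxygen. The other holds a new benzene ring on the same six carbons, with a hydrogen on each of C4, C5 and C8, and with one trifluoromethyl group ortho and the other para to the methyl group.

Counted from the reactant at its lowest located minimum; in this class one molecule passes through the saddle point; all at B3LYP-D3(BJ)/def2-SVP, geometries and harmonic frequencies too, as an ideal gas at 298.15 K and 1 atm. Added here are the changes in zero-point energy and thermal enthalpy and the entropy term, which is minus the temperature times the change in entropy. In electronic energy 15.9 kcal/mol, in free energy 13.5 kcal/mol: this reaction's correction comes to -2.4 kcal/mol. The entropy term alone comes to -0.6 kcal/mol: a single molecule keeps its translation and nearly all its rotation on the way to the saddle point. In the 163 reactions counted for this class the median correction is -1.9 kcal/mol, four in five from -2.2 kcal/mol to -1.5 kcal/mol; here it lies under that range. For a further reaction of the class: its electronic barrier less 1.9 kcal/mol, margin 0.4 kcal/mol: enough in at least four of five counted reactions. 15.9 kcal/mol less 1.9 kcal/mol leaves 14.0 kcal/mol; computed: 13.5 kcal/mol; the gap, 0.5 kcal/mol, lies outside the margin.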